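A: The drawn structures are these: `c1c2c(cccn2)ccc1-c1c(/[CH:6]=[CH:5]/C(=O)NC)ccnc1.o1[cH:9][cH:8][cH:7][cH:2]1>>c1c(c(ccn1)[C@@H:6]1[C@@H:9]2O[C@@H:2]([CH:7]=[CH:8]2)[C@H:5]1C(NC)=O)-c1cc2ncccc2cc1`. C5 carries the methylamide group. C6 carries the pyridine ring, which bears a second ring system at the neighbouring position. C2 and C9 are the two furan carbons bonded to oxygen.

B: Which bonds must change?

A: Two bonds form, C6-C9 and C5-C2. C5-C6 becomes a single bond. In the furan ring, C9-C8 and C7-C2 drop to single bonds, and C8-C7 becomes double. In the product the oxygen bridges C2 and C9.

A: The reaction is a Diels-Alder reaction.

B: What would someone reading only the structures make of the barrier?

A: The forecaster was given the drawings, the bonds that change, the method and the questions, and no number. The forecaster expected the furan to be a poor diene because it would sacrifice its aromatic stabilisation. The forecaster reasoned that the amide would be a weak acceptor since its nitrogen would donate into the carbonyl. It argued that the alkene would have to give up part of its conjugation with the pyridine ring. It thought the pyridine ring would help a little. It thought the substituents on both alkene carbons would add cost. From these costs the forecaster guessed a value for the barrier.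

B: And the two new bonds, would they look alike at the saddle point?

A: The forecaster reasoned that the polarisation of the alkene would be nearly balanced. It argued that the amide would make C6 electrophilic. The forecaster judged the pyridine ring the stronger acceptor, which would make C5 electrophilic and stabilise developing charge at C6. The forecaster thought the twisted biaryl unit on C6 would hold back its approach to C9, while the small amide on C5 should add no such cost. It concluded that the transition state would be moderately asynchronous, with C5-C2 further formed and C6-C9 longer.

B: How high is the barrier in the calculation?

A: The source of both geometries and energies is OrbMol v2 (a neural network potential). The potential approximates ωB97M-V/def2-TZVPD. Geometries and energies both carry a correction from a small network trained on like steps at the potential's target DFT level. Values are gas-phase electronic energy, counted from the complex of both partners. The step faces a 25.3 kcal/mol barrier. The blind guess of 27.0 kcal/mol for the barrier proved 1.7 kcal/mol too high. The start is one located arrangement of the partners, in one conformer, which need not be the lowest.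

B: And the product side?

A: Next comes an energy of reaction of -4.6 kcal/mol between the minima at either end.

B: How far have the bonds changed at the saddle point?

A: GFN2-xTB yielded the Wiberg bond orders and the charges. For the new bonds the computation gives C6-C9 with a bond order of 0.38 at the saddle and C5-C2 with a bond order of 0.37. The alkene bond stands as C5-C6 with a bond order of 1.39. Around the furan ring come C9-C8 with a bond order of 1.30, C8-C7 with a bond order of 1.57 and C7-C2 with a bond order of 1.29.

B: Does charge move between the two molecules?

A: The furan has given up electron density at the transition state, and the substrate has taken up electron density at the transition state.

B: What do the two new bonds measure?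

A: The product side shows C6-C9 of length 1.57 Å at the product end of the path and a C5-C2 distance of 1.57 Å at the product end of the path. The optimised saddle point shows C6-C9 of length 2.08 Å. The guess of 2.30 Å for C6-C9 lay 0.22 Å too long. The same structure holds a C5-C2 distance of 2.11 Å at the saddle point. The guess of 2.10 Å for C5-C2 was 0.01 Å too short. The carbonyl group on the alkene lies under the diene (endo), and the other approach is not told here.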